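Bonds to make and break in `C[CH2:5][OH:9].C[Si](C)(C)C[N:7]=[CH2:1]>>C[CH:5]=[O:9].C[Si](C)(C)C[NH:7][CH3:1]`: H5-C1 and H9-N7 form, H5-C5 and O9-H9 break. The step drawn here, read from left to right, is an uncatalysed transfer of two hydrogens from an alcohol to an imine. So H5 travels from C5 to C1 and H9 from O9 to N7, while C5-O9 rises to a double bond and C1-N7 drops to a single bond. The alcohol `CCO` ends up as `CC=O`, and the imine `[CH2:1]=[N:7]C[Si](C)(C)C`, whose N7 carries the trimethylsilylmethyl group, ends up as `CNC[Si](C)(C)C`.

How high is the saddle point of this step? And when someone quotes "the barrier", which number do they mean, given that one saddle point can be counted in several kinds of energy and at several levels?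

Convention for these notes: what follows is electronic energy at ωB97M-V/def2-TZVP on geometries from B3LYP-D3(BJ)/def2-SVP in the gas phase, with each barrier counted from the separated molecules, wherever nothing else is named. On that footing the step has a barrier that comes to 29.7 kcal/mol in electronic energy above the separated molecules at ωB97M-V/def2-TZVP//B3LYP-D3(BJ)/def2-SVP in the gas phase.

Now walk through the kinds of energy, starting from that bare electronic number. With zero-point energy the step shows a barrier that comes to 27.6 kcal/mol in electronic energy with zero-point energy above the separated molecules at ωB97M-V/def2-TZVP//B3LYP-D3(BJ)/def2-SVP in the gas phase. Enthalpy brings a barrier that comes to 26.9 kcal/mol in enthalpy above the separated molecules at ωB97M-V/def2-TZVP//B3LYP-D3(BJ)/def2-SVP in the gas phase. Free energy gives a barrier that comes to 39.5 kcal/mol in free energy (harmonic, 1 atm) above the separated molecules at ωB97M-V/def2-TZVP//B3LYP-D3(BJ)/def2-SVP in the gas phase. The treatment of low modes after Grimme places each vibration's entropy between that of a harmonic oscillator and that of a free rotor, the softer the vibration the closer to the rotor, and leaves zero-point energy and enthalpy harmonic. That treatment gives a barrier that comes to 40.4 kcal/mol in free energy (low modes after Grimme, 1 atm) above the separated molecules at ωB97M-V/def2-TZVP//B3LYP-D3(BJ)/def2-SVP in the gas phase. The other standard state gives a barrier that comes to 37.6 kcal/mol in free energy (harmonic, 1 M) above the separated molecules at ωB97M-V/def2-TZVP//B3LYP-D3(BJ)/def2-SVP in the gas phase, and with the Grimme treatment a barrier that comes to 38.5 kcal/mol in free energy (low modes after Grimme, 1 M) above the separated molecules at ωB97M-V/def2-TZVP//B3LYP-D3(BJ)/def2-SVP in the gas phase.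

Now keep the geometries and swap the method. With the saddle point and the minima on both sides kept as optimised at B3LYP-D3(BJ)/def2-SVP, the barrier in electronic energy above the separated molecules in the gas phase comes to 19.0 kcal/mol at B3LYP-D3(BJ)/def2-SVP, 27.2 kcal/mol at M06-2X/6-31G(d), 17.3 kcal/mol at PBE0-D3(BJ)/def2-SVP, 27.5 kcal/mol at ωB97X-D/def2-TZVP and 29.7 kcal/mol at ωB97M-V/def2-TZVP. Against the geometry's own level, the shifts run one by one. First, set against B3LYP-D3(BJ)/def2-SVP, M06-2X/6-31G(d)//B3LYP-D3(BJ)/def2-SVP raises the barrier, counted from the separated molecules, by 8.2 kcal/mol; both barriers are in electronic energy in the gas phase. Then, set against B3LYP-D3(BJ)/def2-SVP, PBE0-D3(BJ)/def2-SVP//B3LYP-D3(BJ)/def2-SVP lowers the barrier, counted from the separated molecules, by 1.7 kcal/mol; both barriers are in electronic energy in the gas phase. Last, set against B3LYP-D3(BJ)/def2-SVP, ωB97X-D/def2-TZVP//B3LYP-D3(BJ)/def2-SVP raises the barrier, counted from the separated molecules, by 8.5 kcal/mol; both barriers are in electronic energy in the gas phase.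

Where does the step lead? The step has a reaction energy that comes to 0.8 kcal/mol in electronic energy between the minima at the two ends of the path at B3LYP-D3(BJ)/def2-SVP in the gas phase. The path shows a reaction energy that comes to -0.2 kcal/mol in electronic energy between the minima at the two ends of the path at ωB97M-V/def2-TZVP//B3LYP-D3(BJ)/def2-SVP in the gas phase.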